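`C[N-:4][N+:5]#[C:7]C(F)(F)F.COC(OC)[C:8]#[CH:2]>>COC(OC)[c:8]1[c:7](C(F)(F)F)[n:5][n:4](C)[cH:2]1`

`C[N-:4][N+:5]#[C:7]C(F)(F)F.Fc1c(F)c(F)c([C:8]#[CH:2])c(F)c1F>>C[n:4]1[n:5][c:7](C(F)(F)F)[c:8](-c2c(F)c(F)c(F)c(F)c2F)[cH:2]1`

Read from left to right, both reactions drawn here are of one class: each is a 1,3-dipolar cycloaddition of a nitrile imine to an alkyne.

Same in the dimethoxymethyl member and the pentafluorophenyl member: the nitrile imine, one molecule drawn identically in each. It is a chain of C7, N5 and N4. N4 carries a methyl group and the formal negative charge, N5 carries the formal positive charge, and C7 carries a trifluoromethyl group and is drawn triple-bonded to N5. The partner in each case is a terminal alkyne: C2 is the end carbon with its hydrogen, C8 is the inner carbon, and C8-C2 is drawn as a triple bond.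

Two bonds form, C7-C8 and N4-C2, one at each end of the chain. No bond breaks: C7-N5 and C8-C2 are drawn triple on the left and stand as ring bonds on the right.

The one change is the group on C8. In the dimethoxymethyl member it is a single carbon bearing one hydrogen and two methoxy groups. In the pentafluorophenyl member it is a six-membered carbon ring with fluorine on five of its carbons, joined to C8 through the sixth. Either way the group sits directly on an atom that takes a new bond, C7-C8.

Each product is a pyrazole, a five-membered ring of N4, N5, C7, C8 and C2. It has the methyl group on N4, hydrogen on C2, trifluoromethyl on C7 and the changed group on C8, right next to the trifluoromethyl carbon.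

For either member a barrier is the height above the separated molecules; which barrier is the lower is said only for gaps over 1.0 kcal/mol; no structure is optimised anew for either level: the geometries are those of B3LYP-D3(BJ)/def2-SVP; all barriers here are electronic energies in the gas phase.

The barriers at M06-2X/def2-TZVP are 6.6 kcal/mol for the dimethoxymethyl member and 9.8 kcal/mol for the pentafluorophenyl member; between the two lies a gap of 3.2 kcal/mol, the dimethoxymethyl member being the lower.

At ωB97M-V/def2-TZVP the calculation gives 5.1 kcal/mol for the dimethoxymethyl member and 7.2 kcal/mol for the pentafluorophenyl member; between the two lies a gap of 2.1 kcal/mol, the dimethoxymethyl member being the lower.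

From M06-2X/def2-TZVP to ωB97M-V/def2-TZVP the dimethoxymethyl member's barrier moves by -1.5 kcal/mol and the pentafluorophenyl member's by -2.6 kcal/mol; with its sign, as the pentafluorophenyl member's barrier less the dimethoxymethyl member's, the gap reads +3.2 kcal/mol and then +2.1 kcal/mol: a move of 1.1 kcal/mol.

Across 97 counted pairs of 120 reactions in this class, a barrier's move has a median size of 1.6 kcal/mol, a gap's move one of 0.2 kcal/mol, and eight of ten gaps move by no more than 0.6 kcal/mol; where the gap is called at M06-2X/def2-TZVP, in 60 pairs, the order holds at ωB97M-V/def2-TZVP in 56, turns in none and is too close to call in 4; the count takes in this pair too.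

For a further pair of this class, take the gap at M06-2X/def2-TZVP as the estimate of the gap at ωB97M-V/def2-TZVP, usually to within 0.6 kcal/mol; against a gap's 0.2 kcal/mol, a barrier's own median move is 1.6 kcal/mol: twice as much or more; the 0.6 kcal/mol comes from the spread of the gaps' moves and says nothing of the error of either level.

Here the gap moves by 1.1 kcal/mol, which is beyond the allowance of 0.6 kcal/mol; the order of the two holds, with the dimethoxymethyl member the lower at M06-2X/def2-TZVP as at ωB97M-V/def2-TZVP.

How often such an estimate holds was counted on some computed cases of the class; for further cases it may hold less often.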